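`C=C/[C:1](c1ccc(O)cc1)=[CH:5]\[CH:7]=[CH:2]/[CH3:6]`

C1 carries two groups worth noting: a vinyl group and a phenol ring, attached through the ring carbon opposite the hydroxyl group. C1 is also double-bonded to C5, and from C5 a chain runs through C7 and C2 to C6, a plain methyl group at the end. C7 and C2 share another double bond of that chain.

The step as drawn runs `C=C/[C:1](c1ccc(O)cc1)=[CH:5]\[CH:7]=[CH:2]/[CH3:6]>>C=C[C@H:1](c1ccc(O)cc1)/[CH:5]=[CH:7]\[CH:2]=[CH2:6]`.

Reading the two sides against each other, H6 starts on C6 and ends on C1. The H6-C1 bond forms and the H6-C6 bond breaks. C6-C2 and C7-C5 each rise to a double bond, while C2-C7 and C5-C1 each drop to a single bond. C1 ends up with four different groups on it: the hydrogen, the vinyl group, the phenol ring and a four-carbon chain closing in a methylene end.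

The step drawn here, read from left to right, is a [1,5]-sigmatropic hydrogen shift.

The saddle point and the minima on both sides were optimised at B3LYP-D3(BJ)/def2-SVP in the gas phase, and every other level here is a single point on those same structures. For anyone planning around a barrier, two things are open. How much does the number change when the level is swapped and the structures stay put? And what does each level give for the barrier itself? For everything that comes, energies are given in electronic energy at B3LYP-D3(BJ)/def2-SVP in the gas phase, unless something else is named, and a barrier is counted from the reactant at its lowest located minimum.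

Start with the first swap. Going from B3LYP-D3(BJ)/def2-SVP to B3LYP/6-31G(d)//B3LYP-D3(BJ)/def2-SVP, in electronic energy in the gas phase, raises the barrier, counted from the reactant at its lowest located minimum, by 4.5 kcal/mol. The next level keeps that basis set and uses another functional. Going from B3LYP-D3(BJ)/def2-SVP to M06-2X/6-31G(d)//B3LYP-D3(BJ)/def2-SVP, in electronic energy in the gas phase, raises the barrier, counted from the reactant at its lowest located minimum, by 2.3 kcal/mol. The two remaining levels share one other basis set, and the first of them keeps the functional of the geometry's own level. Going from B3LYP-D3(BJ)/def2-SVP to B3LYP-D3(BJ)/def2-TZVP//B3LYP-D3(BJ)/def2-SVP, in electronic energy in the gas phase, raises the barrier, counted from the reactant at its lowest located minimum, by 1.2 kcal/mol. One swap remains. Going from B3LYP-D3(BJ)/def2-SVP to ωB97M-V/def2-TZVP//B3LYP-D3(BJ)/def2-SVP, in electronic energy in the gas phase, raises the barrier, counted from the reactant at its lowest located minimum, by 1.6 kcal/mol.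

Now the barriers themselves, with the geometry's own level at the head. The calculation gives a barrier in electronic energy above the reactant at its lowest located minimum at B3LYP-D3(BJ)/def2-SVP in the gas phase that comes to 40.8 kcal/mol. Next comes a barrier in electronic energy above the reactant at its lowest located minimum at B3LYP/6-31G(d)//B3LYP-D3(BJ)/def2-SVP in the gas phase that comes to 45.3 kcal/mol. The computed value after that is a barrier in electronic energy above the reactant at its lowest located minimum at M06-2X/6-31G(d)//B3LYP-D3(BJ)/def2-SVP in the gas phase that comes to 43.1 kcal/mol. The list goes on with a barrier in electronic energy above the reactant at its lowest located minimum at B3LYP-D3(BJ)/def2-TZVP//B3LYP-D3(BJ)/def2-SVP in the gas phase that comes to 42.0 kcal/mol. It closes with a barrier in electronic energy above the reactant at its lowest located minimum at ωB97M-V/def2-TZVP//B3LYP-D3(BJ)/def2-SVP in the gas phase that comes to 42.4 kcal/mol.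

That leaves the two ends of the step: how much energy lies between reactant and product? Again the geometry's own level opens, with a reaction energy in electronic energy between the separate, relaxed molecules of the two sides at B3LYP-D3(BJ)/def2-SVP in the gas phase that comes to 10.9 kcal/mol. Next comes a reaction energy in electronic energy between the separate, relaxed molecules of the two sides at B3LYP/6-31G(d)//B3LYP-D3(BJ)/def2-SVP in the gas phase that comes to 12.2 kcal/mol. The computed value after that is a reaction energy in electronic energy between the separate, relaxed molecules of the two sides at M06-2X/6-31G(d)//B3LYP-D3(BJ)/def2-SVP in the gas phase that comes to 10.1 kcal/mol. The list goes on with a reaction energy in electronic energy between the separate, relaxed molecules of the two sides at B3LYP-D3(BJ)/def2-TZVP//B3LYP-D3(BJ)/def2-SVP in the gas phase that comes to 10.2 kcal/mol. It closes with a reaction energy in electronic energy between the separate, relaxed molecules of the two sides at ωB97M-V/def2-TZVP//B3LYP-D3(BJ)/def2-SVP in the gas phase that comes to 7.2 kcal/mol.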